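`[N-:9]=[N+:6]=[O:4].C[C:7]#[C:5]c1cccc(Cl)c1`

Bonds to make, read off the labels: O4-C5 and N9-C7, in `[N-:9]=[N+:6]=[O:4].C[C:7]#[C:5]c1cccc(Cl)c1>>C[c:7]1[n:9][n:6][o:4][c:5]1-c1cccc(Cl)c1`. As drawn, from left to right, this step is a 1,3-dipolar cycloaddition of nitrous oxide to an alkyne.

Notes for later. The first molecule is an open chain of three atoms: N9 at one end carries the formal negative charge, N6 in the middle carries the formal positive charge, and O4 stands at the other end. Both chain bonds, O4-N6 and N6-N9, are drawn double. The second molecule is an internal alkyne, with C5 and C7 joined by the triple bond. C7 carries a methyl group. C5 carries a phenyl ring, and the chlorine on that ring stands meta to the alkyne carbon. The oxygen end of the chain goes onto the aryl-bearing carbon, which is the O4-C5 bond. The nitrogen end goes onto the methyl-bearing carbon, which is the N9-C7 bond. New in the product is a five-membered ring of O4, N6, N9, C7 and C5, with no formal charge on any atom. The triple bond is gone: C5-C7 is now a ring bond. C5 bears O4 and the chlorophenyl ring, and C7 bears N9 and the methyl group.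

One level throughout, B3LYP-D3(BJ)/def2-SVP, gas phase, geometries and harmonic frequencies included; in this class two molecules meet at the saddle point; each barrier is taken from the separated molecules. The zero-point energy is the vibrational energy left at absolute zero; the saddle point's share less the starting point's is added to the electronic barrier. This step's correction, +0.6 kcal/mol, is the barrier with zero-point energy, 25.4 kcal/mol, less the electronic barrier, 24.8 kcal/mol. +0.6 kcal/mol is the median correction over 119 of the class's steps, and +0.5 kcal/mol to +0.7 kcal/mol holds four in five of them; the step told here lies inside that range. With 0.6 kcal/mol added, the electronic barrier met the barrier with zero-point energy within 0.1 kcal/mol in at least four of five counted steps; the same serves for a further step of the class. 24.8 kcal/mol plus 0.6 kcal/mol makes 25.4 kcal/mol; computed: 25.4 kcal/mol; the gap, 0.0 kcal/mol, lies inside the margin.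

How often such an estimate holds was counted on some computed cases of the class; for further cases it may hold less often.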